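In `Nc1cnc[n:1][cH:7]1>>Nc1cnc[nH+:1][c-:7]1`, the bond N1-H7 has to be made and the bond C7-H7 has to be broken. In this step, as in every member of its class, a hydrogen-nitrogen bond forms and a carbon-hydrogen bond breaks; the members are steps that start from one molecule, all from two public data sets and recomputed here. Of a structure only the changing bonds, and which of them have an atom in common, decide on membership; 9 non-hydrogen atoms is the largest member's size.

What is the starting molecule? `Nc1cnc[n:1][cH:7]1` is an aminopyrimidine: a six-membered ring of four carbons and two nitrogens, in which one ring carbon stands between the two nitrogens. The amino group sits on a ring carbon that has C7 as one of its two ring neighbours.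

Where are the reacting atoms? C7 has two ring neighbours, the carbon with the amino group and N1. N1 and C7 are thus directly bonded to each other, and the two atoms that exchange H7 lie next to each other in the ring.

What do they bear at the start? C7 bears H7 and no formal charge. N1 bears no hydrogen and no formal charge.

What is new in the product? In `Nc1[c-:7][nH+:1]cnc1`, the former H7 is bound to N1 through the new N1-H7 bond, and N1 carries a formal positive charge. C7 bears no hydrogen and carries a formal negative charge.

The two barriers are taken from the minimum at the reactant end of the path; one level serves throughout, B3LYP-D3(BJ)/def2-SVP in the gas phase, for geometries and harmonic frequencies too; in this class one molecule passes through the saddle point. To the electronic barrier is added the change in zero-point energy, the energy that a molecule's vibrations keep even at absolute zero. A correction of -4.3 kcal/mol leads from this step's barrier of 84.7 kcal/mol in electronic energy to 80.4 kcal/mol with zero-point energy. Over 197 counted steps of the class: a median correction of -3.7 kcal/mol, -4.3 kcal/mol to -3.2 kcal/mol for four in five; this step's correction lies at the lower end of that range. For a further step of the class: its electronic barrier less 3.7 kcal/mol, margin 0.6 kcal/mol: enough in at least four of five counted steps. The rule's answer for this step is 81.0 kcal/mol, the calculated barrier 80.4 kcal/mol; they part by 0.6 kcal/mol: inside the margin.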